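Question: for the addition of `[CH2-:4][N+:8]#[C:3]C` to `CO/[CH:5]=[CH:9]/[N+](=O)[O-]` giving `CO[C@H]1CN=C(C)[C@@H]1[N+](=O)[O-]`, how high is the barrier, how long are the two forming bonds at the saddle point, and where on the path does that saddle point lie?

The forecaster thought at once of a ring closure in which a three-atom unit adds across a carbon-carbon double bond. As drawn, C3-C9 forms and C4-C5 forms, and nothing breaks. The product holds a five-membered ring. C4 is the methylene end that carries the formal negative charge, C3 bears a methyl group, C5 bears the methoxy group and C9 bears the nitro group.

The forecaster reasoned that the highest occupied orbital of the three-atom unit would be concentrated on C4. It reasoned that the lowest empty orbital of the alkene should have its largest lobe on C5, the carbon beta to the nitro group. The methoxy group on C5 was expected to blunt that pull somewhat. The contact between C4 and C5 should then be the main one, and the forecaster expected this bond to be the shorter of the two at the saddle point. The other bond was thought to join two ends that suit each other less well, and it was expected to stay the longer one.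

For the barrier, the forecaster argued that the gap between the occupied orbital of one molecule and the empty orbital of the other would be small. It reasoned that the barrier should therefore be low, and that the methoxy group would add slightly to it. With both new bonds expected to be long and the three-atom unit expected to be hardly bent, the forecaster concluded that the saddle point would come early on the path.

Now to the calculation, beginning with names: partner A is `[CH2-:4][N+:8]#[C:3]C`, which bears C3, C4 and N8, and partner B is `CO/[CH:5]=[CH:9]/[N+](=O)[O-]`, which bears C5 and C9. The orbital energies come next. Between the frontier orbitals there is a gap of 3.2 eV from the HOMO of partner A to the LUMO of partner B at B3LYP-D3(BJ)/def2-SVP, and in the opposite direction a gap of 7.2 eV from the HOMO of partner B to the LUMO of partner A at B3LYP-D3(BJ)/def2-SVP. The flow of charge can be followed once the conventions are fixed: by bond order is meant the Wiberg bond order in the IAO basis, by charge the IAO charge, at B3LYP-D3(BJ)/def2-SVP. By this count, partner A has given up 0.24 e of charge at the transition state.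

The geometry is the next question. The optimised saddle point has a single imaginary frequency of 279i cm-1, and the path runs in one stage. The bond from the methyl-bearing carbon to the nitro-bearing carbon appears in that structure as C3-C9 at 2.55 Å at the transition state. The forecast of 2.70 Å for C3-C9 came out 0.15 Å too long, which counts as a hit. For the bond from the methylene end to the methoxy-bearing carbon, the same structure has C4-C5 at 2.38 Å. On this second distance, the forecast of 2.20 Å for C4-C5 came out 0.18 Å too short. Within the imaginary mode, of the stretching of the two forming bonds in the imaginary mode, C4-C5 makes up 75%.

The energies need their convention: the level is ωB97M-V/def2-TZVP//B3LYP-D3(BJ)/def2-SVP in the gas phase and the energies are given in electronic energy, unless something else is named; a barrier is counted from the separated molecules. The splitting of the barrier into parts is available at the level of the geometry. It takes 13.8 kcal/mol of electronic energy to distort partner A into its transition-state shape at B3LYP-D3(BJ)/def2-SVP in the gas phase. It takes also 7.7 kcal/mol of electronic energy to distort partner B into its transition-state shape at B3LYP-D3(BJ)/def2-SVP in the gas phase. Against these two costs stands an electronic interaction energy of -22.4 kcal/mol between the two distorted partners at the transition state at B3LYP-D3(BJ)/def2-SVP in the gas phase. At the level of the geometry the result is a barrier of -0.9 kcal/mol in electronic energy above the separated molecules at B3LYP-D3(BJ)/def2-SVP in the gas phase. The ring closure as a whole has a -74.0 kcal/mol reaction energy in electronic energy between the separate, relaxed molecules of the two sides at ωB97M-V/def2-TZVP//B3LYP-D3(BJ)/def2-SVP in the gas phase. With the single-point energies, the climb to the saddle point comes out as a barrier of 2.3 kcal/mol in electronic energy above the separated molecules at ωB97M-V/def2-TZVP//B3LYP-D3(BJ)/def2-SVP in the gas phase. The blind forecast of 7.0 kcal/mol for the barrier in electronic energy above the separated molecules at ωB97M-V/def2-TZVP//B3LYP-D3(BJ)/def2-SVP in the gas phase came out 4.7 kcal/mol too high.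

What remains is the place of the saddle point on the path, which the bond orders answer. The computed values are a bond order of 0.13 for C3-C9 at the transition state and a bond order of 0.29 for C4-C5. On average the two forming bonds stand at 21% of their change in bond order. As to the position, the blind forecast that the transition state would be early holds: the transition state is early.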